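`CC[C@H:3]([CH2:8]C(F)(F)F)[O:4][C:1](SC)=[S:5]>>CC/[CH:3]=[CH:8]/C(F)(F)F.CS[C:1](=[O:4])[SH:5]`

`CC[C@H:3]([CH2:8]c1ccco1)[O:4][C:1](SC)=[S:5]>>CC/[CH:3]=[CH:8]/c1ccco1.CS[C:1](=[O:4])[SH:5]`

The two reactions drawn here belong to one class: read from left to right, each is a Chugaev elimination.

The single change between the two structures is the group on C8: the trifluoromethyl member carries a trifluoromethyl group there, and the 2-furyl member a furan ring bonded through the carbon next to its ring oxygen. Each reactant is a xanthate ester. C3 bears an ethyl group, and O4 joins C3 to the thiocarbonyl carbon C1, which also carries a methylthio group and the double-bonded sulfur S5. C8 is a methylene carbon next to C3 and holds H8. In both members the H8-S5 bond forms, while the H8-C8 and C3-O4 bonds break. C8-C3 rises to a double bond, O4-C1 rises to a double bond, and C1-S5 drops to a single bond. The reacting atoms form a ring of six atoms at the transition state. The changed group stands directly on C8, a reacting atom, and none of its own bonds is among those that form or break. Each member gives two products: an alkene, drawn trans, with the ethyl group on C3 and the changed group on C8, and a dithiocarbonate in which C1 bears O4 as its carbonyl oxygen, the methylthio group and S5, now bonded to the former H8.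

One set of geometries, from the gas phase, serves both media; either member's barrier starts from the reactant at its lowest located minimum; two barriers that lie 1.0 kcal/mol or less apart count as too close to call; electronic energy and the level B3LYP-D3(BJ)/def2-SVP apply to every barrier here.

In the gas phase, the trifluoromethyl member has a barrier of 37.4 kcal/mol and the 2-furyl member one of 36.3 kcal/mol; the gap is 1.1 kcal/mol, and the lower barrier is the 2-furyl member's.

In a conductor-like polarizable continuum model of acetonitrile the barrier is 36.4 kcal/mol for the trifluoromethyl member and 33.6 kcal/mol for the 2-furyl member; the 2-furyl member's is the lower by 2.8 kcal/mol.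

The trifluoromethyl member's barrier moves by -1.0 kcal/mol from the gas phase to the conductor-like model of acetonitrile, the 2-furyl member's by -2.7 kcal/mol; taken as the 2-furyl member's barrier less the trifluoromethyl member's, the gap is -1.1 kcal/mol in the gas phase and -2.8 kcal/mol in the conductor-like model of acetonitrile, a move of 1.7 kcal/mol.

With 119 pairs of 134 reactions of this class counted, barriers move by 1.5 kcal/mol in the median, gaps by 0.6 kcal/mol, each taken without its sign; in eight of ten pairs the gap moves by 1.4 kcal/mol at most; of the 86 pairs with a called gap in the gas phase the order is the same in the conductor-like model of acetonitrile for 74, the other way round for none and too close to call for 12; this pair is among those counted.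

As for a further pair of this class, the estimate of the gap in the conductor-like model of acetonitrile is the gap in the gas phase, to within 1.4 kcal/mol in eight cases of ten; against a gap's 0.6 kcal/mol, a barrier's own median move is 1.5 kcal/mol: twice as much or more; how true the continuum model is lies outside these numbers.

This pair's gap moves by 1.7 kcal/mol, beyond the allowance of 1.4 kcal/mol; and the order stands: the lower barrier is the 2-furyl member's in the gas phase and in the conductor-like model of acetonitrile.

How often such an estimate holds was counted on some computed cases of the class; for further cases it may hold less often.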